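The bonds that matter in `C[N+:8](=[CH2:5])[N-:1]C(=O)C(F)(F)F.C[C:6]#[C:4]c1ncco1>>C[N:8]1[CH2:5][C:6](C)=[C:4](c2ncco2)[N:1]1C(=O)C(F)(F)F` are C5-C6 and N1-C4, which form, along with C5-N8, which drops to a single bond, and C6-C4, which starts as a triple bond and ends as a double bond. As drawn, from left to right, this step is a 1,3-dipolar cycloaddition of an azomethine imine to an alkyne.

Reading it as somebody who makes such compounds, I look at the left-hand partner and find N8 with a methyl group, a formal positive charge and a double bond to the methylene carbon C5. Its neighbour N1 has the formal negative charge and the trifluoroacetyl group. The alkyne has a methyl group on C6 and, on C4, a five-membered ring with one nitrogen and one oxygen. So C5 ends up joined to the methyl-bearing alkyne carbon, and N1 to the ring-bearing one. The drawn product is a five-membered ring with the two nitrogens side by side.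

The saddle point and the minima on both sides were optimised at B3LYP-D3(BJ)/def2-SVP, and every other level here is a single-point energy on those geometries. A barrier quoted to me is always a barrier at some level. How far does the number shift when the level changes? And what happens to the reaction energy?

To fix the terms: the setting, unless another is named: electronic energy, B3LYP-D3(BJ)/def2-SVP, the gas phase, with a barrier measured from the complex of the two partners. Take the change of basis set to begin with: set against B3LYP-D3(BJ)/def2-SVP, B3LYP-D3(BJ)/6-31G(d)//B3LYP-D3(BJ)/def2-SVP lowers the barrier, counted from the complex of the two partners, by 1.8 kcal/mol; both barriers are in electronic energy in the gas phase. Next comes a change of both method and basis set: set against B3LYP-D3(BJ)/def2-SVP, M06-2X/6-311+G(d,p)//B3LYP-D3(BJ)/def2-SVP raises the barrier, counted from the complex of the two partners, by 2.8 kcal/mol; both barriers are in electronic energy in the gas phase. For the height itself, the barrier in electronic energy above the complex of the two partners in the gas phase, always with the saddle point and the minima on both sides as optimised at B3LYP-D3(BJ)/def2-SVP, comes to 19.2 kcal/mol at B3LYP-D3(BJ)/def2-SVP, 17.4 kcal/mol at B3LYP-D3(BJ)/6-31G(d) and 22.0 kcal/mol at M06-2X/6-311+G(d,p).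

The two ends of the path get the same treatment. The step has a -40.3 kcal/mol reaction energy at B3LYP-D3(BJ)/def2-SVP in the gas phase, in electronic energy, between the minima at the two ends of the path. With the other basis set, the same two minima carry a -40.9 kcal/mol reaction energy at B3LYP-D3(BJ)/6-31G(d)//B3LYP-D3(BJ)/def2-SVP in the gas phase, in electronic energy, between the minima at the two ends of the path. With the change of both method and basis set, the step has a -40.7 kcal/mol reaction energy at M06-2X/6-311+G(d,p)//B3LYP-D3(BJ)/def2-SVP in the gas phase, in electronic energy, between the minima at the two ends of the path.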